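Which bonds have to be made and which change their order in `C[N+:4]([C-:1](c1ccc(Cl)cc1)[CH:5]=[CH2:3])=[CH2:2]>>C[N:4]1[C:1](c2ccc(Cl)cc2)=[CH:5][CH2:3][CH2:2]1`, and what barrier does the step have? The step drawn here, read from left to right, is a 1,5-electrocyclisation of a C-vinyl azomethine ylide. One bond has to be made, C2-C3, and no bond breaks as drawn. N4-C2 drops to a single bond. C5-C3 drops to a single bond. C1-C5 rises to a double bond. The reactant is one open-chain molecule, and the product is one molecule as well. Its nitrogen, N4, carries three carbon substituents: a methyl group, the methylene carbon C2 joined by a double bond, and C1 joined by a single bond. N4 bears the formal positive charge. C1 bears the formal negative charge, and besides N4 it holds a para-chlorophenyl group and C5. C5 is a carbon with one hydrogen, and its double bond runs to the terminal methylene carbon C3. The chain C2, N4, C1, C5, C3 therefore has a methylene group at each end, and these two ends are the atoms that have to meet. The methyl group on N4 and the aryl group on C1 stand outside the bond changes as drawn. The product is a neutral molecule with a new five-membered ring of N4, C1, C5, C3 and C2; N4 keeps its methyl group and now has three single bonds, and C1, still holding the aryl group, is an alkene carbon bonded to nitrogen. The geometries come from B3LYP-D3(BJ)/def2-SVP; the barriers, electronic energies in the gas phase, count from the reactant at its lowest located minimum. Between B3LYP-D3(BJ)/def2-SVP and ωB97M-V/def2-TZVP this step's barrier moves by -1.7 kcal/mol: from 10.7 kcal/mol to 9.0 kcal/mol. The 93 steps of its class computed alike show -1.6 kcal/mol in the median for that change, eight of ten between -1.9 kcal/mol and -0.6 kcal/mol: this step lies inside that span. Add the class's median to a barrier at B3LYP-D3(BJ)/def2-SVP: in eight of ten or more of these steps the sum lay within 1.0 kcal/mol of the barrier at ωB97M-V/def2-TZVP; on a next step of the class allow for as much. For this step the sum is 9.1 kcal/mol and the barrier at ωB97M-V/def2-TZVP 9.0 kcal/mol: 0.1 kcal/mol apart, within the allowance; without the median added the miss is 1.7 kcal/mol; this step is one of the 93 steps counted.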